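The question is which way round the nitrile ylide `[CH2-:5][N+:6]#[C:7]c1ccc(OC)cc1` adds to the alkyne `[CH:3]#[C:4]C(F)(F)F`, and how the two possible transition states compare.

As drawn, the ylide is a chain of three atoms. C7 carries the methoxyphenyl ring and is triply bonded to N6, N6 bears the formal positive charge, and C5 at the other end is a methylene carbon with the formal negative charge. The alkyne has two different ends: C3 carries only a hydrogen, and C4 carries the trifluoromethyl group. Each end of the ylide must find one alkyne carbon, and only two pairings exist. Either way the product as drawn holds a five-membered ring with one nitrogen atom in it.

The substituted carbon at unsubstituted carbon path forms C7-C3 and C5-C4 and ends at `COc1ccc([C:7]2=[N:6][CH2:5][C:4](C(F)(F)F)=[CH:3]2)cc1`, with the trifluoromethyl group on the ring carbon next to the methylene carbon C5. The substituted carbon at substituted carbon path forms C7-C4 and C5-C3 and ends at `COc1ccc([C:7]2=[N:6][CH2:5][CH:3]=[C:4]2C(F)(F)F)cc1`, with the trifluoromethyl group on the ring carbon next to C7. On each path, the triple bond between C3 and C4 is drawn as a double bond in the product, and so is the triple bond between N6 and C7.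

From the structures alone, one would expect the trifluoromethyl group to polarize the alkyne strongly. The forecaster reasoned that the alkyne would act as the electrophile and the ylide as the nucleophile. It reasoned that the unsubstituted C3 would be the alkyne carbon most eager to accept electrons. The forecaster pictured a bent ylide with carbene-like character at C7 and a large share of the frontier density there. The forecaster expected that the best orbital match would be C7 reaching for C3, with C5 closing onto C4. That pairing would also bring the small methylene end to the carbon with the trifluoromethyl group. The forecaster judged that the rival approach of C7 to C4 would be mismatched. The forecaster expected that the path forming C7-C3 and C5-C4 would have the lower barrier.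

Energies are given in electronic energy at ωB97M-V/def2-TZVP//B3LYP-D3(BJ)/def2-SVP in the gas phase, unless something else is named, and a barrier is counted from the separated molecules. The blind forecast that the substituted carbon at unsubstituted carbon path would have the lower barrier does not hold: the barrier in electronic energy above the separated molecules at ωB97M-V/def2-TZVP//B3LYP-D3(BJ)/def2-SVP in the gas phase on the substituted carbon at substituted carbon path, 1.0 kcal/mol, and that on the substituted carbon at unsubstituted carbon path, 1.4 kcal/mol, are about the same.

What do the two saddle points look like? Each has two carbon-carbon distances to read, one from each end of the ylide. C5-C4 at the transition state of the substituted carbon at unsubstituted carbon path, 2.56 Å, is longer than C7-C3, 2.51 Å. On the rival pairing, C7-C4 at the transition state of the substituted carbon at substituted carbon path, 2.52 Å, and C5-C3, 2.51 Å, are about the same.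

The next question is how far these bonds have come, and for that, bond orders are Wiberg bond orders in the IAO basis, at B3LYP-D3(BJ)/def2-SVP. At the transition state of the substituted carbon at substituted carbon path, C5-C3 and C7-C4 are about equally far along. Along the reaction coordinate, the transition state is early in both paths. The two paths are about the same in the mean share of their change in bond order that the two forming bonds have made and the synchronicity, all at the transition state.

Now the two barriers side by side. The barrier in electronic energy above the separated molecules at ωB97M-V/def2-TZVP//B3LYP-D3(BJ)/def2-SVP in the gas phase of the substituted carbon at unsubstituted carbon path and that of the substituted carbon at substituted carbon path lie 0.4 kcal/mol apart, which counts as about the same. The substituted carbon at substituted carbon path and the substituted carbon at unsubstituted carbon path lie too close to name a winner.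

A second pair of barrier values comes from the method used to optimise the geometries. The barrier in electronic energy above the separated molecules at B3LYP-D3(BJ)/def2-SVP in the gas phase on the substituted carbon at unsubstituted carbon path, -1.6 kcal/mol, is higher than that on the substituted carbon at substituted carbon path, -2.7 kcal/mol.

The two products remain to be compared. The reaction energy in electronic energy between the separate, relaxed molecules of the two sides at ωB97M-V/def2-TZVP//B3LYP-D3(BJ)/def2-SVP in the gas phase on the substituted carbon at unsubstituted carbon path, -103.1 kcal/mol, is lower than that on the substituted carbon at substituted carbon path, -100.9 kcal/mol.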